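Start with what the forecaster could see, and what it could not. It could see the two drawn structures, the list of bonds that change, the method and the medium. It saw no energy, no length and no bond order from the calculation. You are in the same seat for the next few minutes, so look at the drawing with me.

The reactant is `[H]/[N:1]=[c:8]1/[cH:3][c:5]1[NH2:9]`. Three carbons, C3, C5 and C8, make up a ring. C8 carries an exocyclic imine nitrogen, N1, and C5 carries the amino group with N9. The product is `[NH:1]=[C:8]=[CH:3][C-:5]=[NH2+:9]`, an open chain. Which bond has to go? C5-C8 breaks, and that is the only bond drawn as breaking. In the product N1, C8 and C3 stand in a row joined by double bonds, C5-C3 has become a single bond and C5-N9 a double bond, and C5 bears a formal negative charge and N9 a formal positive one.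

How did the forecaster get from there to a barrier? The forecaster reasoned that opening the ring would be helped by the cumulene at one end and by a carbene centre at C5 fed by the lone pair on N9. Against that, it reasoned that the reactant should already be stabilised by the amino group pushing electron density into the ring and the imine nitrogen pulling it out. The forecaster thought that breaking the ring bond would destroy this delocalisation, and that the amino group and the imine would have to reorient as well. Its barrier was guessed from the balance of these two sides.

And the geometry? The forecaster assumed that ring openings of this type should show the breaking bond stretched beyond a bonded distance but short of separation. The forecaster judged that the step would cost energy and that the product's stabilisation would arrive only once the bond is largely broken, so it expected a late transition state.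

Now the calculation, beginning with geometry. The reacting atoms form a ring of three atoms at the saddle point, which has a single imaginary frequency of 403i cm-1. The optimised structures show C5-C8 measuring 1.45 Å at the reactant end of the path and C5-C8 measuring 1.91 Å at the transition state. On that distance, the forecast of 2.05 Å for C5-C8 came out 0.14 Å too long, which counts as a hit.

How high is the climb? You need a convention before any energy: unless something else is named, an energy here is an electronic energy at ωB97M-V/def2-TZVP on geometries from B3LYP-D3(BJ)/def2-SVP in the gas phase, and a barrier is counted from the minimum at the reactant end of the path. For this ring opening the calculation finds a 20.5 kcal/mol barrier in electronic energy above the minimum at the reactant end of the path at ωB97M-V/def2-TZVP//B3LYP-D3(BJ)/def2-SVP in the gas phase. The blind forecast of 30.0 kcal/mol for the barrier in electronic energy above the minimum at the reactant end of the path at ωB97M-V/def2-TZVP//B3LYP-D3(BJ)/def2-SVP in the gas phase came out 9.5 kcal/mol too high. The other end of the path lies at a reaction energy of 8.5 kcal/mol in electronic energy between the minima at the two ends of the path at ωB97M-V/def2-TZVP//B3LYP-D3(BJ)/def2-SVP in the gas phase.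

How far along is the bonding at the saddle point? One more convention: bond orders are Wiberg bond orders in the IAO basis and charges are IAO charges, at B3LYP-D3(BJ)/def2-SVP. The breaking bond appears as C5-C8 with a bond order of 0.43 at the transition state, and C5-C8 stands at 60% of its change in bond order. Around it you find C5-N9 with a bond order of 1.42, C5-C3 with a bond order of 1.37 and C8-C3 with a bond order of 1.40. The imine end has C8-N1 with a bond order of 2.04. Look at the charges on the two carbons that part. C5 carries 0.10 e on C5 at the reactant end of the path and -0.09 e on C5 at the transition state. C8 carries 0.17 e on C8 at the reactant end of the path and 0.29 e on C8 at the transition state. As for the course of these changes, along the path the bonds change in one stage. Where on the path does the saddle point stand? Here the blind forecast that the transition state would be late does not hold: the saddle point is central.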